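`C[B@@H-:6](c1ccc([N+](=O)[O-])cc1)[N+:2](C)=[CH2:5]`

Two bonds have to change in this step: B6-H6 has to break, and H6-C5 has to form. The reaction as drawn is `C[B@@H-:6](c1ccc([N+](=O)[O-])cc1)[N+:2](C)=[CH2:5]>>C[B:6](c1ccc([N+](=O)[O-])cc1)[N:2](C)[CH3:5]`.

Start with the left side. Boron B6 carries a methyl group, a benzene ring with a nitro group on it, the hydrogen H6 and the nitrogen N2. B6 has a formal minus charge. N2 carries a formal plus charge, a methyl group of its own and a double bond to the methylene carbon C5. Now the right side. B6 has lost H6 and holds three groups, with no formal charge. C5 has taken up H6 and is a methyl group on N2, which is also free of formal charge. C5-N2 drops to a single bond. B6-N2 is drawn as a single bond on both sides.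

As drawn, from left to right, this step is a hydride shift from boron to carbon in the Lewis adduct of a borane and an imine. The step starts from the Lewis adduct of the borane and the imine, and the B-N bond stays; the saddle point and the path are computed here for that adduct alone, in the gas phase.

The drawing alone leaves three things open for anyone planning around this step: where the transition state lies, how much of the bond change is done there, and how high it stands. To put numbers on them, some ground rules come in. Here the level is B3LYP-D3(BJ)/def2-SVP in the gas phase, energies are told in electronic energy and a barrier is measured from the minimum at the reactant end of the path, save where something else is named. By bond order is meant the Wiberg bond order in the IAO basis, by charge the IAO charge.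

Where does the transition state lie? The transition state comes at 25% of the stretch of the path in which the bonds change. For H6 with its two partners, B6 and C5, at 25% of the stretch of the path in which the bonds change, the electronic energy at B3LYP-D3(BJ)/def2-SVP in the gas phase is 29.2 kcal/mol above the minimum at the reactant end of the path, with H6-C5 at 1.93 Å (bond order 0.11), B6-H6 at 1.27 Å (0.76).

How much of the bond change is done at the transition state? The two forming and breaking bonds have made 15% of their change in bond order at the transition state, on average: by that measure (under 40% early, over 60% late) it is early; where it lies on the way, in per cent of the stretch, is another measure.

How high does the transition state stand? The calculation gives a barrier that comes to 29.2 kcal/mol in electronic energy above the minimum at the reactant end of the path at B3LYP-D3(BJ)/def2-SVP in the gas phase. A second level gives a barrier that comes to 29.0 kcal/mol in electronic energy above the minimum at the reactant end of the path at ωB97M-V/def2-TZVP//B3LYP-D3(BJ)/def2-SVP in the gas phase.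

Along the path the bonds change in one stage. Then, for H6 with C5 and B6, at 100% of the stretch of the path in which the bonds change, the electronic energy at B3LYP-D3(BJ)/def2-SVP in the gas phase is 1.1 kcal/mol below the minimum at the reactant end of the path, with H6-C5 at 1.12 Å (bond order 0.89), B6-H6 at 1.99 Å (0.04).

At 100% of that stretch the path is not yet at its end: the energy there lies 30.6 kcal/mol above the minimum at the product end of the path. For the whole step, the calculation finds a reaction energy that comes to -31.7 kcal/mol in electronic energy between the minima at the two ends of the path at B3LYP-D3(BJ)/def2-SVP in the gas phase.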